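The bonds to make and break are read from the drawn step `COC[N+:2]([BH-:5](C)C)=[C:1](C)C>>COC[N:2]([B:5](C)C)[CH:1](C)C`: H5 comes off boron B5, so B5-H5 breaks, and goes onto carbon C1, where H5-C1 forms. The starting molecule is a single neutral species carrying two formal charges on neighbouring atoms, plus on N2 and minus on B5. N2 is joined to C1 by a double bond and to B5 by a single bond, and its third substituent is a methoxymethyl group, bonded through the methylene carbon. C1 carries two methyl groups. B5 carries two methyl groups as well as H5. B5 and C1 are both bonded to N2, and H5 moves between these two atoms, with no other molecule taking part. The product is a neutral aminoborane. In it C1 bears the former H5 and C1-N2 drops to a single bond, while B5, with its hydrogen gone, is bonded to three atoms, and neither N2 nor B5 carries a formal charge.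

Of this reaction's class 57 reactions are computed by us and summarised on a card (the numbers of one class's reactions, counted together); each is, as drawn, a hydride shift from boron to carbon in the Lewis adduct of a borane and an imine; these reactions all start from the adduct of borane, dimethylborane, or another borane with a hydrogen on boron, and the N-methylimine of cyclobutanone, an imine of formaldehyde, an imine of acetone, or an N-methyl ketimine with two identical carbon groups on the imine carbon, and have their barrier counted from that adduct, not from the free reactants. All energies here are electronic, at ωB97M-V/def2-TZVP//B3LYP-D3(BJ)/def2-SVP in the gas phase, and a barrier is measured from the minimum at the reactant end of the path. The card's barriers have a median of 25.1 kcal/mol; eight of ten lie between 20.9 kcal/mol and 28.8 kcal/mol. For a member left out, the estimate by the others' median lies 2.6 kcal/mol from its calculated barrier on the mean; it comes within two kcal/mol for 49% of the members. Estimated from the other members alone, this reaction's barrier is 25.1 kcal/mol. Computed, this reaction's barrier comes to 23.8 kcal/mol. This barrier lies inside the span in which eight of ten of the card's barriers lie. The estimate is 1.3 kcal/mol too high; this miss is smaller than the card's mean error, 2.6 kcal/mol. At the saddle point, the card has H5-C1 between 1.88 Å and 1.99 Å in eight of ten reactions and estimates 1.93 Å; calculated: 1.91 Å; the card has B5-H5 between 1.25 Å and 1.27 Å in eight of ten reactions and estimates 1.26 Å; calculated: 1.27 Å.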